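Student: How does `[H]/N=[CH:6]\[C:4](=[O:9])[N:2](C)CC` give up carbon monoxide in one step, and what does that cost?

Tutor: Begin with a list of the bonds. N2-C6 forms. C4-C6 breaks, and N2-C4 breaks. Look at where these atoms sit in the labelled reactant, `[H]/N=[CH:6]\[C:4](=[O:9])[N:2](C)CC`. C4 is the carbonyl carbon, with O9 on it. On one side it holds the amide nitrogen N2, which also bears a methyl and an ethyl group. On the other side it holds C6, the carbon of the imine group. So C4 is the bridge between N2 and C6, and in the products, `[O+:9]#[C-:4]` and `[H]/N=[CH:6]\[N:2](C)CC`, that bridge is gone and N2 is bonded to C6 directly. The three reacting atoms N2, C4 and C6 form a ring of three at the transition state.

That leaves several things open. How long are the three sides of that triangle at the saddle point? Do the two bonds that hold C4 give way to the same degree? How far has the new bond come? And what is the price in energy?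

The saddle point and the energies are the RGD1 data set's: electronic energies at B3LYP-D3/TZVP in the gas phase, each side as the set optimised it, each molecule on its own. The set assigned the saddle point to this reaction with a trained classifier and reports no path followed from it at a DFT level. Bond orders (Wiberg, IAO basis) and IAO charges are ours, at B3LYP-D3(BJ)/def2-SVP on the set's geometries.

For the triangle, the optimised saddle point has lengths of 1.68 Å for N2-C6 and 1.65 Å for C4-C6 and 1.76 Å for N2-C4 at the transition state. Now the two bonds to C4, taken by their bond orders: the bond order of N2-C4 at the transition state, 0.59, is smaller than that of C4-C6, 0.70. Each bond can also be read as a share of its own change between reactant and product. On the nitrogen side of the carbonyl carbon, N2-C4 has made 52% of its change in bond order at the transition state, whereas on the carbon side C4-C6 has made 25% of its change in bond order. In the calculation, at the transition state, C4-C6 is less advanced than N2-C4. For the new bond, N2-C6 has made 52% of its change in bond order at the transition state, and N2-C6 is further along than C4-C6 at the transition state. What about the carbonyl bond itself, which is drawn as a triple bond in carbon monoxide? The analysis shows C4-O9 with a bond order of 2.05 at the transition state.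

Which side does the saddle point look like, then? Over the whole triangle, the three forming and breaking bonds have made 43% of their change in bond order on average, and this is a central transition state.

Now the energies. The computed result for the extrusion is a barrier above the reactant that comes to 75.1 kcal/mol. Setting the two sides against each other gives a reaction energy that comes to 12.6 kcal/mol. For the way back, the insertion of carbon monoxide between N2 and C6, there is a reverse barrier of 62.6 kcal/mol above the separate products.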